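The forecaster had only the drawn structures, the list of bonds that change, and the question of how high the barrier is and what the saddle point looks like. No energy, no geometry and no bond order from the calculation was at hand.

What the drawing shows is this. The starting material `[H]/N=[C:1]1\[CH-:2][CH2:9][N+:5]1(N)N` is a ring of four atoms: C1, C2, C9 and N5. C1 carries an imine nitrogen outside the ring. C2 bears a formal negative charge, C9 is a methylene group, and N5 bears a formal positive charge and two amino groups. In the product `[H]/N=[C:1](\[CH:2]=[CH2:9])[N:5](N)N` the ring is gone and both formal charges with it. N5-C9 breaks, and C2-C9 rises to a double bond. N5 stays attached to C1, so the product is an open chain with a vinyl group on C1.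

The forecaster pictured the step as an elimination within one molecule, in which the lone pair on C2 would push out N5 as the leaving group. It reasoned that opening a small ring should release energy, and that cancelling both charges in one motion should add to the driving force. The forecaster thought that the imine at C1 would steady the negative charge on C2 and temper its push somewhat. It held that the two amino groups would help N5 take back the electrons of the breaking bond. From all this the forecaster expected an easy climb. It also expected a saddle point that would still look like the starting ring, with the breaking bond stretched only a little way.

Now the calculation. On the course of the reaction, the path runs in one stage. The breaking bond starts from an N5-C9 distance of 1.53 Å at the reactant end of the path, and the calculation gives an N5-C9 distance of 1.92 Å at the transition state. For what comes next, bond orders are Wiberg bond orders in the IAO basis and charges are IAO charges, at B3LYP-D3(BJ)/def2-SVP. The saddle point shows N5-C9 with a bond order of 0.54 at the transition state and C2-C9 with a bond order of 1.31. The other two ring bonds are C1-C2 with a bond order of 1.29 and N5-C1 with a bond order of 0.85. As a gauge of the ring opening, N5-C9 stands at 40% of its change in bond order. The nitrogen goes from a charge of 0.20 e on N5 at the reactant end of the path to a charge of 0.10 e on N5 at the transition state.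

The energies need a convention: unless something else is named, an energy here is an electronic energy at ωB97M-V/def2-TZVP on geometries from B3LYP-D3(BJ)/def2-SVP in the gas phase, and a barrier is counted from the minimum at the reactant end of the path. The calculation gives a barrier of 18.2 kcal/mol in electronic energy above the minimum at the reactant end of the path at ωB97M-V/def2-TZVP//B3LYP-D3(BJ)/def2-SVP in the gas phase. Across the three methods, the same saddle point gives a barrier in electronic energy above the minimum at the reactant end of the path in the gas phase of 13.7 kcal/mol at B3LYP-D3(BJ)/def2-SVP, 19.1 kcal/mol at M06-2X/def2-TZVP and 18.2 kcal/mol at ωB97M-V/def2-TZVP. For the whole step the calculation gives a reaction energy of -37.7 kcal/mol in electronic energy between the minima at the two ends of the path at ωB97M-V/def2-TZVP//B3LYP-D3(BJ)/def2-SVP in the gas phase.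

That leaves the three guesses, one at a time. On the length of the breaking bond, the blind forecast of 2.00 Å for N5-C9 at the transition state came out 0.08 Å too long, which counts as a hit. On where the saddle point lies along the path, the blind forecast that the transition state would be early does not hold: the saddle point is central. On the height of the climb, the blind forecast of 10.0 kcal/mol for the barrier in electronic energy above the minimum at the reactant end of the path at ωB97M-V/def2-TZVP//B3LYP-D3(BJ)/def2-SVP in the gas phase came out 8.2 kcal/mol too low.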